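How high is the barrier of the step below, and how does that number depend on the kind of energy quoted?

In `COC(=O)[CH:6]=[N+:2]=[N-:3].COc1ccc([N:9]=[C:7]=[S:1])cc1>>COC(=O)[C@H:6]1[N:2]=[N:3]/[C:7](=[N:9]\c2ccc(OC)cc2)[S:1]1`, C6 carries the ester group and one hydrogen and is bonded to N2, which bears the formal positive charge, while N3 at the end of the chain bears the negative one. C7 stands between S1 and N9, and N9 carries an aryl ring with a methoxy group para to it.

The step drawn here, read from left to right, is a 1,3-dipolar cycloaddition of a diazo compound to an isothiocyanate. This way round at the carbon-sulfur double bond is one of several ways in which these two partners could add: at either double bond of the isothiocyanate group, and either way round at each; calculation alone does not settle which way such partners take in an experiment.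

Two bonds form, C6-S1 and N3-C7. C6-N2 drops to a single bond, and S1-C7 drops to a single bond. The product is a five-membered ring of two carbons, two nitrogens and one sulfur, with N9 outside the ring.

How high does the saddle point of this step stand above the separated molecules? How far does that number move from one kind of energy to the next? And where does the step end?

For the energies that come, here the level is ωB97M-V/def2-TZVP//B3LYP-D3(BJ)/def2-SVP in the gas phase, energies are told in electronic energy and a barrier is measured from the separated molecules, save where something else is named. The calculation gives the step a barrier of 31.0 kcal/mol above the separated molecules, in electronic energy at ωB97M-V/def2-TZVP//B3LYP-D3(BJ)/def2-SVP in the gas phase.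

Zero-point energy is the first term to enter. On that count the step shows a barrier of 31.6 kcal/mol above the separated molecules, in electronic energy with zero-point energy at ωB97M-V/def2-TZVP//B3LYP-D3(BJ)/def2-SVP in the gas phase. Enthalpy is the next kind, and the same saddle point then has a barrier of 31.2 kcal/mol above the separated molecules, in enthalpy at ωB97M-V/def2-TZVP//B3LYP-D3(BJ)/def2-SVP in the gas phase.

Free energy comes after that. This quantity, taken between the saddle point and the starting molecules, is the one that enters the rate expression of transition-state theory. The harmonic treatment gives a barrier of 44.4 kcal/mol above the separated molecules, in free energy (harmonic, 1 atm) at ωB97M-V/def2-TZVP//B3LYP-D3(BJ)/def2-SVP in the gas phase. Seen at the geometry level, at B3LYP-D3(BJ)/def2-SVP in the gas phase, free energy (harmonic, 1 atm) in place of electronic energy raises the barrier, counted from the separated molecules, by 13.4 kcal/mol.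

The treatment of the low modes is the next choice. Handling them after Grimme gives a barrier of 45.6 kcal/mol above the separated molecules, in free energy (low modes after Grimme, 1 atm) at ωB97M-V/def2-TZVP//B3LYP-D3(BJ)/def2-SVP in the gas phase.

The standard state is the last choice. For the harmonic treatment it brings a barrier of 42.5 kcal/mol above the separated molecules, in free energy (harmonic, 1 M) at ωB97M-V/def2-TZVP//B3LYP-D3(BJ)/def2-SVP in the gas phase. For the low modes after Grimme it brings a barrier of 43.7 kcal/mol above the separated molecules, in free energy (low modes after Grimme, 1 M) at ωB97M-V/def2-TZVP//B3LYP-D3(BJ)/def2-SVP in the gas phase.

Where does the step lead? The path has a reaction energy of 0.0 kcal/mol between the minima at the two ends of the path, in electronic energy at ωB97M-V/def2-TZVP//B3LYP-D3(BJ)/def2-SVP in the gas phase. The geometry level gives a reaction energy of 7.9 kcal/mol between the minima at the two ends of the path, in electronic energy at B3LYP-D3(BJ)/def2-SVP in the gas phase.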